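Take a look at the two substituents on the ring in this reaction, a phenyl group and a cyclopropyl group: `c1ccc(-[c:3]2[n:9][n:1][n:8](C3CC3)[n:7]2)cc1>>c1ccc([C:3]#[N+:7][N-:8]C2CC2)cc1.[N:9]#[N:1]`. As drawn, from left to right, this step is a loss of dinitrogen from a 2,5-disubstituted tetrazole to a nitrile imine.

Where do those two groups sit? The phenyl group is bonded to C3, the one carbon of the ring, and the cyclopropyl group is bonded to N8, a ring nitrogen. Go round the ring and you meet C3, N9, N1, N8 and N7, and then you are back at C3: a five-membered ring of one carbon and four nitrogens. C3 and N8 share no bond. On one side N7 stands between them, and on the other side N9 and N1 do.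

What has to happen to this ring? Two ring bonds break, C3-N9 and N8-N1. These two bonds share no atom, and when you cut both of them the ring comes apart into two fragments. N9 and N1 make up one fragment, and C3, N7 and N8 stay linked as a chain in the other. The bonds to the phenyl group and the cyclopropyl group stay as drawn on both sides.

What is new in the products? N9 and N1 are now dinitrogen, `N#N`, joined by a triple bond and bearing nothing else. The chain is the nitrile imine `[C:3](#[N+:7][N-:8]C1CC1)c1ccccc1`: C3 carries the phenyl group and a triple bond to N7, N7 bears a formal positive charge, and N8 carries the cyclopropyl group and a formal negative charge.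

Counted from the minimum at the reactant end of the path: electronic energies, gas phase, geometries from B3LYP-D3(BJ)/def2-SVP throughout. The barrier of this step: 43.3 kcal/mol at B3LYP-D3(BJ)/def2-SVP; 39.5 kcal/mol at B3LYP-D3(BJ)/def2-TZVP; the move, -3.8 kcal/mol. In its class, 60 steps computed alike, the same change comes to -3.4 kcal/mol in the median and to between -3.7 kcal/mol and -3.3 kcal/mol in eight of ten: this step lies under the lower end of that span. Add the class's median to a barrier at B3LYP-D3(BJ)/def2-SVP: in eight of ten or more of these steps the sum lay within 0.3 kcal/mol of the barrier at B3LYP-D3(BJ)/def2-TZVP; on a next step of the class allow for as much. This step's own sum, 39.9 kcal/mol, misses its barrier at B3LYP-D3(BJ)/def2-TZVP by 0.4 kcal/mol: more than the allowance; without the median added the miss is 3.8 kcal/mol; this step is one of the 60 steps counted.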